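In `C[C:8]1(C)[O:6][CH:1]=[C:3]1C(F)F`, two methyl groups sit on C8, the difluoromethyl group sits on C3, and C1 bears a single hydrogen. O6 links C1 and C8 within the ring, and C1 and C3 share the ring double bond. The reaction as drawn is `C[C:8]1(C)[O:6][CH:1]=[C:3]1C(F)F>>C[C:8](C)=[C:3](C(F)F)[CH:1]=[O:6]`. O6-C8 breaks, O6-C1 rises to a double bond, C3-C8 rises to a double bond, and C1-C3 drops to a single bond. As drawn, from left to right, this step is a four-electron ring opening of a 2H-oxete.

How high is the barrier of this step? How far does that figure move with the kind of energy quoted, and how far with the method applied to the same geometries? Where does the step end? For the energies that answer these questions, the level is ωB97M-V/def2-TZVP//B3LYP-D3(BJ)/def2-SVP in the gas phase, the energies are given in electronic energy and a barrier is counted from the reactant at its lowest located minimum, unless something else is named. The calculation gives a 26.3 kcal/mol barrier at ωB97M-V/def2-TZVP//B3LYP-D3(BJ)/def2-SVP in the gas phase, in electronic energy, above the reactant at its lowest located minimum. Including zero-point energy leaves a 24.3 kcal/mol barrier at ωB97M-V/def2-TZVP//B3LYP-D3(BJ)/def2-SVP in the gas phase, in electronic energy with zero-point energy, above the reactant at its lowest located minimum. Passing to enthalpy gives a 24.4 kcal/mol barrier at ωB97M-V/def2-TZVP//B3LYP-D3(BJ)/def2-SVP in the gas phase, in enthalpy, above the reactant at its lowest located minimum.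

The free energy of activation is the difference in free energy between the transition state and the reactant at a stated temperature and standard state. For this saddle point, the calculation arrives at a 24.1 kcal/mol barrier at ωB97M-V/def2-TZVP//B3LYP-D3(BJ)/def2-SVP in the gas phase, in free energy (harmonic, 1 atm), above the reactant at its lowest located minimum. For comparison, going from electronic energy to free energy (harmonic, 1 atm) at B3LYP-D3(BJ)/def2-SVP in the gas phase lowers the barrier, counted from the reactant at its lowest located minimum, by 2.2 kcal/mol. A different treatment of the low modes yields a 24.2 kcal/mol barrier at ωB97M-V/def2-TZVP//B3LYP-D3(BJ)/def2-SVP in the gas phase, in free energy (low modes after Grimme, 1 atm), above the reactant at its lowest located minimum. Changing the standard state gives a 24.1 kcal/mol barrier at ωB97M-V/def2-TZVP//B3LYP-D3(BJ)/def2-SVP in the gas phase, in free energy (harmonic, 1 M), above the reactant at its lowest located minimum. With both changes made, the saddle point stands at a 24.2 kcal/mol barrier at ωB97M-V/def2-TZVP//B3LYP-D3(BJ)/def2-SVP in the gas phase, in free energy (low modes after Grimme, 1 M), above the reactant at its lowest located minimum.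

How does the barrier respond when the geometries stay and the method changes? The barrier in electronic energy above the reactant at its lowest located minimum in the gas phase, always with the saddle point and the minima on both sides as optimised at B3LYP-D3(BJ)/def2-SVP, comes to 22.8 kcal/mol at B3LYP-D3(BJ)/def2-SVP, 26.7 kcal/mol at PBE0-D3(BJ)/def2-SVP, 27.8 kcal/mol at ωB97X-D/def2-SVP, 26.4 kcal/mol at ωB97X-D/def2-TZVP and 26.3 kcal/mol at ωB97M-V/def2-TZVP. Set beside the method of the geometries, in electronic energy in the gas phase, the change from B3LYP-D3(BJ)/def2-SVP to PBE0-D3(BJ)/def2-SVP//B3LYP-D3(BJ)/def2-SVP raises the barrier, counted from the reactant at its lowest located minimum, by 3.9 kcal/mol. In a second comparison, in electronic energy in the gas phase, the change from B3LYP-D3(BJ)/def2-SVP to ωB97X-D/def2-SVP//B3LYP-D3(BJ)/def2-SVP raises the barrier, counted from the reactant at its lowest located minimum, by 5.0 kcal/mol. In a third comparison, in electronic energy in the gas phase, the change from B3LYP-D3(BJ)/def2-SVP to ωB97X-D/def2-TZVP//B3LYP-D3(BJ)/def2-SVP raises the barrier, counted from the reactant at its lowest located minimum, by 3.6 kcal/mol.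

The step leads to the open-chain product. The path ends with a reaction energy of -17.6 kcal/mol at ωB97M-V/def2-TZVP//B3LYP-D3(BJ)/def2-SVP in the gas phase, in electronic energy, between the minima at the two ends of the path. The geometry method gives a reaction energy of -21.9 kcal/mol at B3LYP-D3(BJ)/def2-SVP in the gas phase, in electronic energy, between the minima at the two ends of the path.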